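What does the step `C=[CH:6][NH:5][C:2](ON)=[O:9]>>[H]/[N:5]=[C:2](\ON)[O:9][CH:6]=C` do to its bonds, and how far is its barrier corrected? As drawn, `C=[CH:6][NH:5][C:2](=[O:9])ON` has a vinyl group and one hydrogen on N5, and next to N5 stands C2, the carbonyl carbon, with O9 as its carbonyl oxygen and an aminooxy group as its third substituent. A carbon-oxygen bond forms, a carbon-nitrogen bond breaks, a carbon-nitrogen single bond becomes a double bond and a carbon-oxygen double bond becomes a single bond: this step and the other members of its class, steps that start from one molecule, taken from two public data sets and computed anew, share this pattern of bonds. The sorting looks at the changing bonds and at which of them share an atom, at nothing beyond in the molecule; the members hold up to 10 non-hydrogen atoms. The reactant is a carbamate, with C2 bonded to N5 and to two oxygens. The four reacting atoms are C6, N5, C2 and O9, a chain in which C6 is bonded to N5, N5 to C2 and C2 to O9. C6 is the vinyl carbon that bears one hydrogen and is doubly bonded to the methylene end. The new bond C6-O9 forms between the two ends of that chain, and C6-N5 breaks. C2-N5 rises to a double bond and C2-O9 drops to a single bond. At the saddle point the reacting atoms form a ring of four atoms. The product `[H]/[N:5]=[C:2](\ON)[O:9][CH:6]=C` is an imine: O9 now bears the vinyl group through C6, and N5, with one hydrogen, is doubly bonded to C2. Both barriers count from the minimum at the reactant end of the path, at B3LYP-D3(BJ)/def2-SVP in the gas phase, with geometries and harmonic frequencies of that level; in this class one molecule passes through the saddle point. No vibration is ever at rest; what all of them keep at absolute zero is the zero-point energy, and its change enters the barrier. This step's barrier is 77.2 kcal/mol in electronic energy and 74.4 kcal/mol with zero-point energy: a correction of -2.8 kcal/mol. 111 steps counted for the class: a median correction of -2.5 kcal/mol, four in five between -2.8 kcal/mol and -1.6 kcal/mol; this step's correction lies at the lower end of that range. An estimate for a further step of the class: its electronic barrier with 2.5 kcal/mol taken off, give or take 0.9 kcal/mol; at least four counted steps in five bear that out. What the median correction gives here, 74.7 kcal/mol, misses the computed 74.4 kcal/mol by 0.3 kcal/mol: inside the margin.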